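Question: for the ring opening of `[CH2:7]=[C:5]1[CH-:3][C@H:4](C)[N@@H+:8]1O` to `C=C(/C=C/C)NO`, how does the barrier move when the saddle point and its neighbouring minima are taken from the level of their optimisation to the other levels?

Answer. One bond has to go and no new bond is made: N8-C4 breaks. The drawn structures show the remaining change. C3-C4 rises to a double bond. With labels the step reads `C[C@H:4]1[CH-:3][C:5](=[CH2:7])[N@H+:8]1O>>C/[CH:4]=[CH:3]/[C:5](=[CH2:7])[NH:8]O`.

In the reactant, N8, C4, C3 and C5 are the members of a small ring. N8 carries a formal positive charge, a hydroxyl group and a hydrogen. C3 carries a formal negative charge. C4 bears a methyl group, and C5 bears the exocyclic methylene end C7. In the product both formal charges are gone, the chain is open, and N8 stays attached to C5 alone among the carbon atoms. At the saddle point the reacting atoms form a ring of four atoms. All geometries come from B3LYP-D3(BJ)/def2-SVP in the gas phase; every other level is a single point on them.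

What remains open is a matter of energy. How high is the climb to the saddle point? By how much does that number move from one level to another? What does the dispersion term contribute? An energy needs a convention, stated once: barriers are counted from the minimum at the reactant end of the path; unless something else is named they are given in electronic energy, in the gas phase, at B3LYP-D3(BJ)/def2-SVP.

The shifts come before the barriers. On the dispersion term, at B3LYP-D3(BJ)/def2-SVP, in electronic energy, the D3(BJ) dispersion term moves the barrier, counted from the minimum at the reactant end of the path, by 0.4 kcal/mol, which counts as about the same. Going on to the next level, in electronic energy in the gas phase, the change from B3LYP-D3(BJ)/def2-SVP to M06-2X/def2-TZVP//B3LYP-D3(BJ)/def2-SVP raises the barrier, counted from the minimum at the reactant end of the path, by 2.0 kcal/mol. For the remaining level, in electronic energy in the gas phase, the change from B3LYP-D3(BJ)/def2-SVP to ωB97M-V/def2-TZVP//B3LYP-D3(BJ)/def2-SVP raises the barrier, counted from the minimum at the reactant end of the path, by 1.8 kcal/mol.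

Now the barriers themselves, in the same order of levels. The geometry's own level yields a 10.4 kcal/mol barrier in electronic energy above the minimum at the reactant end of the path at B3LYP-D3(BJ)/def2-SVP in the gas phase. Leaving the dispersion term out, the calculation finds a 10.0 kcal/mol barrier in electronic energy above the minimum at the reactant end of the path at B3LYP/def2-SVP//B3LYP-D3(BJ)/def2-SVP in the gas phase. The next single point comes out as a 12.4 kcal/mol barrier in electronic energy above the minimum at the reactant end of the path at M06-2X/def2-TZVP//B3LYP-D3(BJ)/def2-SVP in the gas phase. The remaining single point has a 12.2 kcal/mol barrier in electronic energy above the minimum at the reactant end of the path at ωB97M-V/def2-TZVP//B3LYP-D3(BJ)/def2-SVP in the gas phase.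

The reaction energies are a separate matter: where does the open chain lie relative to the ring? The geometry's own level has a reaction energy in electronic energy between the minima at the two ends of the path at B3LYP-D3(BJ)/def2-SVP in the gas phase that comes to -52.6 kcal/mol. Computed in the absence of the dispersion term, the step shows a reaction energy in electronic energy between the minima at the two ends of the path at B3LYP/def2-SVP//B3LYP-D3(BJ)/def2-SVP in the gas phase that comes to -53.9 kcal/mol. Next stands a reaction energy in electronic energy between the minima at the two ends of the path at M06-2X/def2-TZVP//B3LYP-D3(BJ)/def2-SVP in the gas phase that comes to -52.2 kcal/mol. The series closes with a reaction energy in electronic energy between the minima at the two ends of the path at ωB97M-V/def2-TZVP//B3LYP-D3(BJ)/def2-SVP in the gas phase that comes to -51.5 kcal/mol.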